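`[N-:2]=[N+:3]=[O:1].CCOC(=O)[CH:9]=[C:7](C)C`

Take the two substrates as drawn. Each is an alkene with two methyl groups on C7 and one hydrogen on C9, and each meets the same partner, nitrous oxide, `[N-]=[N+]=O`. The first carries an ethoxycarbonyl group on C9, `CCOC(=O)[CH:9]=[C:7](C)C`. The second carries a phenoxy group on that same carbon, `C[C:7](C)=[CH:9]Oc1ccccc1`. Written out in full, the two reactions are `[N-:2]=[N+:3]=[O:1].CCOC(=O)[CH:9]=[C:7](C)C>>CCOC(=O)[C@H:9]1[N:2]=[N:3][O:1][C:7]1(C)C` and `[N-:2]=[N+:3]=[O:1].C[C:7](C)=[CH:9]Oc1ccccc1>>C[C:7]1(C)[O:1][N:3]=[N:2][C@@H:9]1Oc1ccccc1`.

The one change sits directly on C9, an atom that gains a bond. In the ethoxycarbonyl member the atom attached to C9 is a carbonyl carbon; in the phenoxy member it is an oxygen that also holds a phenyl ring. O1-C7 forms at the end with the two methyl groups and N2-C9 forms at the end with the varied group, so a ring of five atoms closes. In the drawn product C7-C9 drops to a single bond, and O1-N3 drops to a single bond as well.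

The forecaster pictured nitrous oxide as a weak electrophilic partner that would react best with an alkene whose filled orbital lies high. It reasoned that the phenoxy oxygen should donate into the double bond and raise that orbital, with the phenyl ring taking back some of the donation. The forecaster argued that the ethoxycarbonyl group would do the opposite and pull density out of the double bond. The forecaster expected the phenoxy member to have the lower barrier and put a figure on the gap between the two.

What follows is electronic energy at ωB97M-V/def2-TZVP on geometries from B3LYP-D3(BJ)/def2-SVP in the gas phase, with each barrier counted from the separated molecules, wherever nothing else is named. The blind forecast that the phenoxy member would have the lower barrier does not hold: the barrier in electronic energy above the separated molecules at ωB97M-V/def2-TZVP//B3LYP-D3(BJ)/def2-SVP in the gas phase for the ethoxycarbonyl member, 28.4 kcal/mol, is lower than that for the phenoxy member, 30.3 kcal/mol. As to the size of the gap, the blind forecast of 3.0 kcal/mol for the gap by which the phenoxy member would lie below the other, both barriers taken in electronic energy above the separated molecules at ωB97M-V/def2-TZVP//B3LYP-D3(BJ)/def2-SVP in the gas phase, came out 4.9 kcal/mol too large. Going from the ethoxycarbonyl group to the phenoxy group on C9, the barrier in electronic energy above the separated molecules at ωB97M-V/def2-TZVP//B3LYP-D3(BJ)/def2-SVP in the gas phase of the phenoxy member lies 1.9 kcal/mol above that of the ethoxycarbonyl member. Beside that stands the other level used for these structures: the barrier in electronic energy above the separated molecules at B3LYP-D3(BJ)/def2-SVP in the gas phase for the ethoxycarbonyl member, 24.0 kcal/mol, and that for the phenoxy member, 24.3 kcal/mol, are about the same.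

Now the transition states. The group stands on C9. The next bond to ask about is N2-C9, which forms on that same carbon. For the ethoxycarbonyl group the optimised saddle point has O1-C7 at 2.04 Å and N2-C9 at 2.03 Å at the transition state of the ethoxycarbonyl member. With the phenoxy group on C9 the structure has O1-C7 at 2.10 Å and N2-C9 at 2.06 Å at the transition state of the phenoxy member. The bond orders are of Wiberg's kind, in the IAO basis, at B3LYP-D3(BJ)/def2-SVP. The two members are about the same in the N2-C9 distance, the mean share of their change in bond order that the two forming bonds have made and the synchronicity, all at the transition state.

That leaves the other new bond, O1-C7, on the carbon with the two methyl groups. Set side by side, O1-C7 at the transition state of the ethoxycarbonyl member, 2.04 Å, is shorter than that bond at the transition state of the phenoxy member, 2.10 Å. Each member ends in its ring, and for these products the reaction energy in electronic energy between the separate, relaxed molecules of the two sides at ωB97M-V/def2-TZVP//B3LYP-D3(BJ)/def2-SVP in the gas phase for the phenoxy member, -13.6 kcal/mol, is lower than that for the ethoxycarbonyl member, -9.2 kcal/mol.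

And the barrier beside the O1-C7 distance at the transition state?

In this pair the lower barrier in electronic energy above the separated molecules at ωB97M-V/def2-TZVP//B3LYP-D3(BJ)/def2-SVP in the gas phase goes with the shorter O1-C7 distance at the transition state.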